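In the step `C1CC1[C:5]#[N+:8][O-:9].Cl[CH:7]=[CH2:4]>>Cl[C@@H:7]1[O:9][N:8]=[C:5](C2CC2)[CH2:4]1`, a cyclopropyl ring sits on C5, which is bonded to N8, and N8 carries O9; on the other molecule a chlorine sits on C7, while C4 bears two hydrogens. The step drawn here, read from left to right, is a 1,3-dipolar cycloaddition of a nitrile oxide to an alkene. Two bonds form, C5-C4 and O9-C7, and C4-C7 drops to a single bond, so the product `Cl[C@H]1CC(C2CC2)=NO1` carries a five-membered ring.

The forecaster reasoned that the cyclopropyl group on C5 would raise the barrier slightly. It reasoned that the chlorine on C7 would act as a weak inductive withdrawer and a weak pi donor. The forecaster judged the alkene a relatively poor dipolarophile because neither frontier gap should be strongly narrowed. The barrier was expected to sit somewhat above that of an activated alkene. The forecaster reasoned that two sigma bonds would replace one carbon-carbon pi bond and one carbon-nitrogen pi bond, and it expected an exothermic step on which the two substituents would bear only weakly.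

Unless something else is named, barriers are counted from the separated molecules and given in electronic energy, in the gas phase, at ωB97M-V/def2-TZVP//B3LYP-D3(BJ)/def2-SVP. The calculation finds a barrier of 13.7 kcal/mol above the separated molecules, in electronic energy at ωB97M-V/def2-TZVP//B3LYP-D3(BJ)/def2-SVP in the gas phase. Concerning this value, the blind forecast of 14.5 kcal/mol for the barrier in electronic energy above the separated molecules at ωB97M-V/def2-TZVP//B3LYP-D3(BJ)/def2-SVP in the gas phase proved 0.8 kcal/mol too high, which counts as a hit.

The same saddle point can be quoted in other kinds of energy. Next in the series stands a barrier of 14.7 kcal/mol above the separated molecules, in electronic energy with zero-point energy at ωB97M-V/def2-TZVP//B3LYP-D3(BJ)/def2-SVP in the gas phase. Then comes a barrier of 14.1 kcal/mol above the separated molecules, in enthalpy at ωB97M-V/def2-TZVP//B3LYP-D3(BJ)/def2-SVP in the gas phase. The free energy of activation is the difference in free energy between the saddle point and the separated molecules in a chosen standard state, the quantity that enters a rate expression. The first such figure is a barrier of 26.5 kcal/mol above the separated molecules, in free energy (harmonic, 1 atm) at ωB97M-V/def2-TZVP//B3LYP-D3(BJ)/def2-SVP in the gas phase. A different treatment of the low modes leads to a barrier of 27.2 kcal/mol above the separated molecules, in free energy (low modes after Grimme, 1 atm) at ωB97M-V/def2-TZVP//B3LYP-D3(BJ)/def2-SVP in the gas phase. The other standard state comes with a barrier of 24.6 kcal/mol above the separated molecules, in free energy (harmonic, 1 M) at ωB97M-V/def2-TZVP//B3LYP-D3(BJ)/def2-SVP in the gas phase and a barrier of 25.3 kcal/mol above the separated molecules, in free energy (low modes after Grimme, 1 M) at ωB97M-V/def2-TZVP//B3LYP-D3(BJ)/def2-SVP in the gas phase.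

The step then runs on to its product. The path spans a -48.1 kcal/mol reaction energy between the minima at the two ends of the path, in electronic energy at ωB97M-V/def2-TZVP//B3LYP-D3(BJ)/def2-SVP in the gas phase. The same two ends show a -38.7 kcal/mol reaction energy between the minima at the two ends of the path, in electronic energy at B3LYP-D3(BJ)/def2-SVP in the gas phase. The two sides show a -53.2 kcal/mol reaction energy between the separate, relaxed molecules of the two sides, in electronic energy at ωB97M-V/def2-TZVP//B3LYP-D3(BJ)/def2-SVP in the gas phase. The blind forecast of -45.0 kcal/mol for the reaction energy in electronic energy between the separate, relaxed molecules of the two sides at ωB97M-V/def2-TZVP//B3LYP-D3(BJ)/def2-SVP in the gas phase proved 8.2 kcal/mol too high.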